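We start with the groups on the alkene carbons of `C/[CH:7]=[CH:3]/OC(F)(F)F`: C3 carries the trifluoromethoxy group, its oxygen bonded straight to C3, and C7 carries a methyl group. In `C/[CH:7]=[CH:3]/CC#N`, C7 has the same methyl group and C3 carries the cyanomethyl group, with a methylene between C3 and the cyano group. The peroxy acid in both is `N#Cc1cccc(C(=O)OO)c1`. We write the whole step with labels: `C/[CH:7]=[CH:3]/OC(F)(F)F.N#Cc1cccc([C:8](=[O:6])[O:9][OH:10])c1>>C[C@H:7]1[C@H:3](OC(F)(F)F)[O:10]1.N#Cc1cccc([C:8]([OH:6])=[O:9])c1`. C7-O10 and C3-O10 form, so O10 closes a ring with C3 and C7, while O10-O9 breaks, O10-H10 breaks and H10-O6 forms. The one change is the group on C3, an atom that gains a bond.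

The forecaster reasoned that the barrier would depend on how well C3 and C7 could carry positive charge at the transition state. It expected the cyanomethyl group to act on the double bond only by an inductive pull through the methylene. It reasoned that the oxygen on C3 would keep some lone-pair conjugation with the double bond despite the fluorines. The forecaster thought that this direct help at a reacting carbon would outweigh a remote pull. The forecaster expected the trifluoromethoxy member to have the lower barrier, and it guessed a figure for the gap.

For the energies, unless something else is named, an energy here is an electronic energy at ωB97M-V/def2-TZVP on geometries from B3LYP-D3(BJ)/def2-SVP in the gas phase, and a barrier is counted from the separated molecules. The blind forecast that the trifluoromethoxy member would have the lower barrier does not hold: the barrier in electronic energy above the separated molecules at ωB97M-V/def2-TZVP//B3LYP-D3(BJ)/def2-SVP in the gas phase for the cyanomethyl member, 21.4 kcal/mol, is lower than that for the trifluoromethoxy member, 23.1 kcal/mol. On the size of the gap, the blind forecast of 1.5 kcal/mol for the gap by which the trifluoromethoxy member would lie below the other, both barriers taken in electronic energy above the separated molecules at ωB97M-V/def2-TZVP//B3LYP-D3(BJ)/def2-SVP in the gas phase, came out 3.2 kcal/mol too large. Between the members, the barrier in electronic energy above the separated molecules at ωB97M-V/def2-TZVP//B3LYP-D3(BJ)/def2-SVP in the gas phase of the trifluoromethoxy member lies 1.7 kcal/mol above that of the cyanomethyl member.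

Let us go to the two transition states, bond by bond. Bond orders are Wiberg bond orders in the IAO basis, at B3LYP-D3(BJ)/def2-SVP. We changed the group on C3. The bond we ask about next is C3-O10. C3-O10 at the transition state of the cyanomethyl member, 2.04 Å, is shorter than that bond at the transition state of the trifluoromethoxy member, 2.18 Å. The other alkene carbon is C7, and the next bond is C7-O10. C7-O10 at the transition state of the cyanomethyl member, 2.14 Å, is longer than that bond at the transition state of the trifluoromethoxy member, 2.03 Å. That leaves H10-O6, O10-H10 and O10-O9, and we write down each full set. The cyanomethyl member shows lengths of 2.14 Å for C7-O10 and 2.04 Å for C3-O10 and 1.62 Å for H10-O6 and 1.01 Å for O10-H10 and 1.82 Å for O10-O9 at the transition state of the cyanomethyl member. The trifluoromethoxy member shows lengths of 2.03 Å for C7-O10 and 2.18 Å for C3-O10 and 1.63 Å for H10-O6 and 1.01 Å for O10-H10 and 1.83 Å for O10-O9 at the transition state of the trifluoromethoxy member. Across the members, the two members are about the same in the H10-O6 distance, the O10-H10 distance, the O10-O9 distance, the mean share of their change in bond order that the several forming and breaking bonds have made and the synchronicity, all at the transition state.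

Inside each member we can compare pairs of bonds. C3-O10 is further along than H10-O6 at the transition state of the cyanomethyl member, and O10-O9 is further along than H10-O6 at the transition state of the cyanomethyl member. C7-O10 is further along than H10-O6 at the transition state of the trifluoromethoxy member, and at the transition state of the trifluoromethoxy member, O10-O9 is further along than C3-O10. Along the path, the transition state is early in both members.

The step ends in the ring product and the carboxylic acid `N#Cc1cccc(C(=O)O)c1`. The reaction energy in electronic energy between the separate, relaxed molecules of the two sides at ωB97M-V/def2-TZVP//B3LYP-D3(BJ)/def2-SVP in the gas phase for the cyanomethyl member, -52.8 kcal/mol, is higher than that for the trifluoromethoxy member, -55.5 kcal/mol.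

Does the C3-O10 distance at the transition state go along with the barrier here?

In this pair the lower barrier in electronic energy above the separated molecules at ωB97M-V/def2-TZVP//B3LYP-D3(BJ)/def2-SVP in the gas phase goes with the shorter C3-O10 distance at the transition state.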